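At the reactant end of the path, before any bond has started to change, the whole step stands in one labelled scheme: `CCOc1cccc([C:3]2=[CH:4][C:2](=[O:9])[C:6](=[O:7])[O:5]2)c1>>CCOc1cccc([C:3]([CH:4]=[C:2]=[O:9])=[O:5])c1.[C-:6]#[O+:7]`. As drawn, from left to right, this step is a loss of carbon monoxide from a furan-2,3-dione to an alpha-oxoketene.

The reactant, `CCOc1cccc([C:3]2=[CH:4][C:2](=[O:9])[C:6](=[O:7])[O:5]2)c1`, contains a five-membered ring of four carbons and one oxygen. Going round it from the oxygen, the ring runs O5, C3, C4, C2, C6 and back to O5. C3 and C4 are joined by a double bond. C2 carries O9 as a ketone carbonyl, and C6 carries O7 as a second carbonyl, with the two carbonyl carbons bonded to each other inside the ring. The ring oxygen O5 links C6 to C3, and the atoms O5, C6 and O7 are the linkage of a cyclic ester.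

The groups at the reacting atoms are few. C3 bears the aryl group, a benzene ring with an ethoxy group meta to the point of attachment. C4 bears one hydrogen. C2 and C6 bear nothing beyond their ring neighbours and their carbonyl oxygens.

Two bonds break in this step: O5-C6 and C6-C2. These are the two bonds that hold C6 in the ring. C6 departs with O7 as carbon monoxide, `[C-:6]#[O+:7]`, and C6-O7 rises to the triple bond of that molecule. O5 stays behind on C3, and the ring is open.

What remains is the open chain `CCOc1cccc([C:3]([CH:4]=[C:2]=[O:9])=[O:5])c1`, in which the atoms run from the aryl group through C3 and C4 to C2 and O9. Three bonds of this chain change their order as drawn. O5-C3 rises to a double bond, and C3 becomes a ketone carbon that still carries the aryl group. C4-C3 drops to a single bond. C2-C4 rises to a double bond. C2 ends as the central carbon of a ketene, with double bonds to C4 and to O9, and C4 keeps its hydrogen between the ketone carbon C3 and the ketene carbon C2. Every bond that changes order joins two atoms that were already bonded in the reactant.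

At B3LYP-D3(BJ)/def2-SVP in the gas phase: electronic energies, counted from the minimum at the reactant end of the path; a bond's progress is the share made of its change in Wiberg bond order between the path's two ends. The step has a barrier of 28.6 kcal/mol and a reaction energy of +19.4 kcal/mol. At the saddle point O5-C6 measures 2.07 Å (bond order 0.25) and C6-C2 measures 2.09 Å (bond order 0.35). There the two breaking bonds have come 68% of their way on the mean; in its class, 158 steps computed alike, the median is 69% and eight of ten lie between 65% and 74%: this step lies inside that span. Up to a reaction energy of +18.8 kcal/mol, their median, these steps make up the less uphill half, with saddle points at a median of 67%; the other half at 72%: in this class the bonds have come less far at the saddle points of the less uphill steps; this step is of the more uphill half. Beside two other classes computed alike, from the most downhill on, each with its median reaction energy and the median of how far the bonds have come at its saddle points: 233 steps of the kind a 1,3-dipolar cycloaddition of a diazo compound to an alkyne: -44.0 kcal/mol, 27%; 32 steps of the kind a cycloreversion of a primary ozonide to a carbonyl oxide and a carbonyl compound: -10.1 kcal/mol, 54%; this step's own class, 158 steps: +18.8 kcal/mol, 69%. Of every 100 steps of this step's class 78 have the bond in O5-C6's place further along at the saddle point, 0 the one in C6-C2's place, and in 22 the two are level or no call can be made; in this step O5-C6 is the further along. Eight of ten or more of the steps of this step's class keep within 5 points of its median; allow for as much on a next step of the class; less far the less uphill that next step is.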